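`COC/[CH:2]=[CH:7]/[CH:1]=[CH2:4].N#C/[CH:6]=[CH:9]/C#N`

Two bonds have to be made in this step: C4-C6 forms and C2-C9 forms. Within `[CH2:4]=[CH:1]/[CH:7]=[CH:2]/COC`, C4-C1 drops to a single bond and C7-C2 drops to a single bond, while C1-C7 rises to a double bond. In `N#C/[CH:6]=[CH:9]/C#N`, C6-C9 drops to a single bond. No bond is broken outright. The six labelled carbons become the cyclohexene ring of `COC[C@H:2]1[CH:7]=[CH:1][CH2:4][C@@H:6](C#N)[C@@H:9]1C#N`; C2 carries the methoxymethyl group, and C6 and C9 each carry a cyano group. At the transition state the reacting atoms form a ring of six atoms.

The structures settle which bonds change. They leave open what the climb costs, and this question splits at once into several. How high is the barrier? From which starting point is it counted? What does each level of theory make of the same geometries? Does a continuum solvent shift the value?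

A convention has to be fixed before any energy is quoted: the level is ωB97M-V/def2-TZVP//B3LYP-D3(BJ)/def2-SVP in the gas phase and the energies are given in electronic energy, unless something else is named; a barrier is counted from the separated molecules. On these terms the saddle point has a barrier of 13.2 kcal/mol in electronic energy above the separated molecules at ωB97M-V/def2-TZVP//B3LYP-D3(BJ)/def2-SVP in the gas phase.

The starting point of the count comes next. Two molecules react here, and there is a second place from which to count. Taken from there, the same saddle point has a barrier of 18.3 kcal/mol in electronic energy above the complex of the two partners at ωB97M-V/def2-TZVP//B3LYP-D3(BJ)/def2-SVP in the gas phase. How far apart do the two starting points lie? In the calculation, counted from the complex of the two partners the barrier in electronic energy at B3LYP-D3(BJ)/def2-SVP in the gas phase is 6.9 kcal/mol higher than counted from the separated molecules. One caution: in a basis of this size each partner borrows the other's basis functions once the two are close, which lowers the complex and the transition state by a few kcal/mol against the separated molecules (basis-set superposition).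

The method is the next thing to vary, with the structures kept as they are. Set side by side, the barrier in electronic energy above the separated molecules in the gas phase, always with the saddle point and the minima on both sides as optimised at B3LYP-D3(BJ)/def2-SVP, comes to 7.2 kcal/mol at B3LYP-D3(BJ)/def2-SVP, 6.4 kcal/mol at B3LYP-D3(BJ)/6-31G(d), 10.7 kcal/mol at B3LYP-D3(BJ)/def2-TZVP, 10.3 kcal/mol at M06-2X/6-311+G(d,p) and 13.2 kcal/mol at ωB97M-V/def2-TZVP. The shifts then come one by one. For the other double-zeta basis, in electronic energy in the gas phase, the change from B3LYP-D3(BJ)/def2-SVP to B3LYP-D3(BJ)/6-31G(d)//B3LYP-D3(BJ)/def2-SVP moves the barrier, counted from the separated molecules, by 0.8 kcal/mol, which counts as about the same. For the triple-zeta basis with the same functional, in electronic energy in the gas phase, the change from B3LYP-D3(BJ)/def2-SVP to B3LYP-D3(BJ)/def2-TZVP//B3LYP-D3(BJ)/def2-SVP raises the barrier, counted from the separated molecules, by 3.5 kcal/mol. With the other functional, in electronic energy in the gas phase, the change from B3LYP-D3(BJ)/def2-SVP to M06-2X/6-311+G(d,p)//B3LYP-D3(BJ)/def2-SVP raises the barrier, counted from the separated molecules, by 3.1 kcal/mol.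

The medium comes last, in four continuum descriptions of two solvents. For toluene, going from the gas phase to a conductor-like polarizable continuum model of toluene at B3LYP-D3(BJ)/def2-SVP, in electronic energy, moves the barrier, counted from the separated molecules, by 0.1 kcal/mol, which counts as about the same. In the second model of that solvent, going from the gas phase to the SMD (solvation model based on density) continuum model of toluene at B3LYP-D3(BJ)/def2-SVP, in electronic energy, moves the barrier, counted from the separated molecules, by 1.0 kcal/mol, which counts as about the same. For acetonitrile, going from the gas phase to a conductor-like polarizable continuum model of acetonitrile at B3LYP-D3(BJ)/def2-SVP, in electronic energy, moves the barrier, counted from the separated molecules, by 0.2 kcal/mol, which counts as about the same. Finally, going from the gas phase to the SMD (solvation model based on density) continuum model of acetonitrile at B3LYP-D3(BJ)/def2-SVP, in electronic energy, moves the barrier, counted from the separated molecules, by 0.6 kcal/mol, which counts as about the same.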